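`C=C(N)/[CH:3]=[CH:7]/[NH:6]CO`

The bonds at stake are N6-C3 and C7-C3, in this reaction: `C=C(N)/[CH:3]=[CH:7]/[NH:6]CO>>C=C(N)[C@H:3]1[CH-:7][N@H+:6]1CO`. A class here gathers steps in which the same bonds change; in this step a carbon-nitrogen bond forms and a carbon-carbon double bond becomes a single bond; its fellow members are steps that start from one molecule, from a public data set, recomputed here. In the steps of one class the same bonds change and the same ones share an atom; the members have at most 10 non-hydrogen atoms. The starting molecule is one open chain with no ring and no formal charge. C3 and C7 are the two carbons of a double bond, and each carries one hydrogen. C3 is also bonded to a carbon that bears an amino group and, through a second carbon-carbon double bond, a methylene end. C7 is bonded to N6, a nitrogen with one hydrogen and a hydroxymethyl group. N6-C3 forms, joining the nitrogen to the alkene carbon it has no bond to in the starting chain. C7-C3 drops to a single bond. New in the product is a three-membered ring of N6, C3 and C7. In that ring N6 bears a formal positive charge along with its hydrogen and hydroxymethyl group, C7 bears a formal negative charge and one hydrogen, and C3 bears one hydrogen and the alkene group with the amino substituent. B3LYP-D3(BJ)/def2-SVP, gas phase, for energies, geometries and harmonic frequencies alike; in this class one molecule passes through the saddle point, and both barriers count from the minimum at the reactant end of the path. The energy that vibrations keep at absolute zero, the zero-point energy, differs between starting point and saddle point: that difference is added to the electronic barrier. This step's barrier: 80.8 kcal/mol in electronic energy, 78.7 kcal/mol with zero-point energy; the correction is -2.1 kcal/mol. 77 of this class's steps give a median correction of -2.0 kcal/mol; their middle four fifths span -2.7 kcal/mol to -1.3 kcal/mol; the step told here lies inside that range. With only the electronic barrier of a further step in hand: take off 2.0 kcal/mol, keep 0.7 kcal/mol as margin; at least four of five counted steps lay inside. Here: 80.8 kcal/mol less 2.0 kcal/mol leaves 78.8 kcal/mol, against 78.7 kcal/mol computed: 0.1 kcal/mol apart, inside the margin.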